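Notes on one swapped group, starting from the drawing. The bromo member is `Br[C:2]([CH:5]=[CH2:9])=[CH2:3].CC/[CH:4]=[N:7]/C>>CC[C@H:4]1[CH2:3][C:2](Br)=[CH:5][CH2:9][N:7]1C`: the diene `[CH2:9]=[CH:5][C:2](=[CH2:3])Br` meets the imine `CC/[CH:4]=[N:7]/C`. The ethyl member keeps that imine and brings the diene `[CH2:9]=[CH:5][C:2](=[CH2:3])CC` instead. The only change is the group on C2, bromine in one diene and an ethyl group in the other. Two bonds form: C3-C4 and C9-N7. C2 stands in neither of them, but it is bonded directly to C3, so the change sits next to a reacting atom. The rest can be read off the product, `CC[C@H:4]1[CH2:3][C:2](Br)=[CH:5][CH2:9][N:7]1C` for the bromo member, with its six-membered ring: C2-C5 rises to a double bond, C3-C2 and C5-C9 drop to a single bond, and C4-N7 drops to a single bond.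

What should a group next to C3 do from the structures alone? The forecaster reasoned that C4 would be the electrophilic end of its double bond and that the diene would give electron density to it. It expected the ethyl group to raise the diene's occupied frontier level. It expected bromine to pull electron density away and leave the diene less willing to donate. The forecaster reasoned that a group off the reacting atoms should give a moderate gap, and it expected the ethyl diene to have the lower barrier.

Unless something else is named, an energy here is an electronic energy at ωB97M-V/def2-TZVP on geometries from B3LYP-D3(BJ)/def2-SVP in the gas phase and a barrier is counted from the separated molecules. Each member's transition state is the endo one; the exo paths are not compared here. On the ordering of the two members: the blind forecast that the ethyl member would have the lower barrier does not hold: the barrier in electronic energy above the separated molecules at ωB97M-V/def2-TZVP//B3LYP-D3(BJ)/def2-SVP in the gas phase for the bromo member, 25.3 kcal/mol, is lower than that for the ethyl member, 26.8 kcal/mol. The blind forecast of 2.0 kcal/mol for the gap by which the ethyl member would lie below the other, both barriers taken in electronic energy above the separated molecules at ωB97M-V/def2-TZVP//B3LYP-D3(BJ)/def2-SVP in the gas phase, came out 3.5 kcal/mol too large. Set side by side in the calculation, the barrier in electronic energy above the separated molecules at ωB97M-V/def2-TZVP//B3LYP-D3(BJ)/def2-SVP in the gas phase of the ethyl member lies 1.5 kcal/mol above that of the bromo member.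

Now the two transition states. The bond to ask about next is C3-C4, which starts at the carbon beside the changed group, and then C9-N7. By bond order is meant the Wiberg bond order in the IAO basis, by charge the IAO charge, at B3LYP-D3(BJ)/def2-SVP. Putting the two members next to each other, the two members are about the same in the share of its change in bond order that C3-C4 has made, the share of its change in bond order that C9-N7 has made, the charge on C3, the charge on C9, the charge on C4 and the charge on N7, all at the transition state. Within the ethyl member, C9-N7 and C3-C4 are about equally far along at the transition state of the ethyl member.

Then the end of the step: the reaction energy in electronic energy between the separate, relaxed molecules of the two sides at ωB97M-V/def2-TZVP//B3LYP-D3(BJ)/def2-SVP in the gas phase for the bromo member, -34.0 kcal/mol, is lower than that for the ethyl member, -32.6 kcal/mol. For a second look at the barriers, the barrier in electronic energy above the separated molecules at B3LYP-D3(BJ)/def2-SVP in the gas phase for the bromo member, 19.4 kcal/mol, is lower than that for the ethyl member, 20.8 kcal/mol.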